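Start with the bonds: in `C[B:7](C)[C@H:3]1[CH:4]=[CH:8][C:1](c2ccccc2Cl)=[CH:2]1>>C[B:7](C)[C@@H:4]1[CH:3]=[CH:2][C:1](c2ccccc2Cl)=[CH:8]1`, which has to be made and which has to be broken, B7-C4 or B7-C3?

The step drawn here, read from left to right, is a [1,5]-sigmatropic shift of a boryl group around a cyclopentadiene ring.

The two sides of this step are mirror images of one molecule, which a drawing without stereo marks does not show: the step is degenerate.

Your answer comes straight from the drawing: B7-C4 forms and B7-C3 breaks. What are you looking at on the left? The reactant has a five-membered carbon ring, running C3, C4, C8, C1, C2 and back to C3. Its two ring double bonds lie between C4 and C8 and between C1 and C2. C3 is the one saturated ring carbon, and it bears a hydrogen and the boron atom B7. What else does B7 carry? Two methyl groups, and nothing further, which gives the boron three carbon neighbours. C4, the ring neighbour that receives the boron, starts out as a double-bonded carbon with one hydrogen. C1 bears an ortho-chlorophenyl group, with C2 between it and C3 and C8 between it and C4.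

What has to happen to the ring double bonds? C4-C8 drops to a single bond, and so does C1-C2, while C3-C2 rises to a double bond and C8-C1 rises to a double bond. What is new in the product? C4 is now the saturated ring carbon, bearing its hydrogen and the dimethylboryl group, and C3 is a double-bonded carbon with one hydrogen.

Gas phase, electronic energies, barriers from the reactant at its lowest located minimum; the geometries come from B3LYP-D3(BJ)/def2-SVP.

+1.0 kcal/mol: by so much this step's barrier moves from M06-2X/def2-TZVP, 2.8 kcal/mol, to ωB97M-V/def2-TZVP, 3.8 kcal/mol.

Eight of ten of the 92 steps of its class computed alike show a move between +0.1 kcal/mol and +1.4 kcal/mol, with a median of +0.9 kcal/mol: this step lies inside that span.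

On a next step computed alike the M06-2X/def2-TZVP barrier and the class's median together estimate the barrier that ωB97M-V/def2-TZVP would give, allowance 0.8 kcal/mol: the sum lay that near in eight of ten or more of the steps counted.

Before anything is added, this step's two barriers stand 1.0 kcal/mol apart; after the median is added the sum, 3.7 kcal/mol, stands 0.1 kcal/mol away, within the allowance.

This step is not among the 92 steps counted.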